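The organic partner, an indolizine ketone, meets a manganese hydride complex in this step: `Cc1c([C:7](C)=[O:3])cc2cccn2c1C(=O)c1ccc(Cl)cc1.[MnH:5]<-1<-2(<-[C-]#[O+])(<-[C-]#[O+])<-[P:2](CC[NH:4]1CC[P:8]2(C)C)(C)C>>Cc1c([C@@H:7](C)[O-:3])cc2cccn2c1C(=O)c1ccc(Cl)cc1.[Mn+:5]<-1<-2(<-[P:2](CC[NH:4]2CC[P:8]1(C)C)(C)C)(<-[C-]#[O+])<-[C-]#[O+]`. The indolizine is a five-membered ring fused to a six-membered ring through a shared nitrogen. The reacting carbonyl C7-O3 belongs to the acetyl group on the six-membered ring, where a methyl group stands between it and the chlorobenzoyl group. On the metal partner, H5 sits on Mn5 and H4 sits on N4. The two molecules lie together as a single complex at the start. The ligands of Mn5 at the start include two carbon monoxide ligands and an amine pincer with two dimethylphosphino arms. The change drawn is a hydride transfer from manganese to a carbonyl carbon, which gives an ion pair. As the drawing has it, C7-H5 forms, and Mn5-H5 breaks. The origin of both geometries and energies is a neural network potential named OrbMol v2. All three points were computed with paired spins, as a singlet.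

The forecaster was given the drawing, the kind of step, the method and a note on the starting form, but no number. The forecaster judged that the carbon monoxide ligands accept strongly, but that the electron-rich dimethylphosphino arms and the amine keep H5 fairly hydridic. It reasoned that H4 would hold O3 by a hydrogen bond from the start and increasingly along the path, with no need for the ketone to attach to the metal. It judged C7 only moderately electrophilic, as the electron-rich ring is conjugated with the ketone and loses that conjugation on reduction, while the distant aroyl group withdraws a little. With charge separating in the gas phase, it expected a moderate barrier. It reasoned that electrostatic attraction, the short hydrogen bond to O3 and perhaps the open metal site would offset much of the separation cost, yet it still expected a slightly uphill step. For such a step it expected a somewhat late saddle point with a long forming bond, as in other hydride transfers from metals.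

The calculation gave these distances for the moving hydrogen. At the transition state C7-H5 is 1.68 Å, and Mn5-H5 is 1.75 Å at the transition state. Against these distances, the forecast of 1.56 Å for C7-H5 at the transition state ended up 0.12 Å too short, and the forecast of 1.76 Å for Mn5-H5 at the saddle came out 0.01 Å too long. At the saddle point the angle Mn5-H5-C7 comes to 151°. The oxygen end of the ketone comes next. O3···H4 measures 1.71 Å at the transition state, and N4-H4 stands at 1.03 Å at the saddle point. O3-C7 is 1.25 Å at the saddle. At the saddle point Mn5-N4 reads 2.13 Å, and at the saddle point Mn5-P2 reads 2.27 Å. Mn5-P8 is 2.24 Å at the saddle point. The step ends at an ion pair, in which O3 is held by H4 on N4. Though it is not drawn, at the end H5 is still held by Mn5 as well. Bond lengths at the start and the end are left out, as too few were checked.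

OrbMol v2 was fitted to ωB97M-V/def2-TZVPD, and a small network taught at that level on similar steps corrected its electronic energies. The electronic energies hold no zero-point energy, and a hydrogen moves in this step. The zero is the starting minimum, in gas-phase electronic energy. The path carries a 7.5 kcal/mol barrier. Just one starting conformer and arrangement of the partners was followed. Counted from the start, the final form is 1.6 kcal/mol higher. The product form faces an activation barrier of 5.9 kcal/mol for the way back. On the energies, the guess of 15.0 kcal/mol for the barrier proved 7.5 kcal/mol too high, and the guess for the end minus the start, 5.0 kcal/mol, ended up 3.4 kcal/mol too high. The earlier and later steps of the cycle were left out.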